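`Clc1ccccc1[N+:1]([CH-:7][CH:3]=[CH2:4])=[CH2:6]`

Start with the bonds to be made and broken: watch C6-C4, N1-C6, C3-C4 and C7-C3 in this reaction: `Clc1ccccc1[N+:1]([CH-:7][CH:3]=[CH2:4])=[CH2:6]>>Clc1ccccc1[N:1]1[CH:7]=[CH:3][CH2:4][CH2:6]1`. The step drawn here, read from left to right, is a 1,5-electrocyclisation of a C-vinyl azomethine ylide.

What do you have on the left? A neutral molecule with two formal charges: N1 carries the plus and C7 the minus. N1 holds three groups. It has a double bond to C6, a methylene end; a single bond to C7; and a single bond to a chlorophenyl ring, whose chlorine stands on the ring carbon next to the one attached to N1. C7 bears one hydrogen and is singly bonded to C3. C3 bears one hydrogen too and has a double bond to C4, the second methylene end. So you can read a chain of five atoms, C6, N1, C7, C3, C4, with a methylene at each end and nothing but hydrogen on any of its carbons beyond the chain bonds.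

Which bond is made? Only one, and you find it by joining the two ends of that chain: C6-C4 forms. Is anything broken outright? No bond is lost; three bonds change order instead. N1-C6 drops to a single bond, C3-C4 drops to a single bond, and C7-C3 rises to a double bond.

What is new on the right? A five-membered ring of N1, C6, C4, C3 and C7, with its one double bond between C7 and C3. Neither N1 nor C7 bears a formal charge now, and the chlorophenyl ring stays on N1.

On geometries from B3LYP-D3(BJ)/def2-SVP throughout: electronic energies in the gas phase, with barriers from the reactant at its lowest located minimum. Between M06-2X/def2-TZVP and ωB97M-V/def2-TZVP this step's barrier moves by -1.1 kcal/mol: from 9.8 kcal/mol to 8.7 kcal/mol. Its class, 93 steps computed alike, has a median of -1.6 kcal/mol for that change, with eight of ten from -2.4 kcal/mol to -1.4 kcal/mol: this step lies over the upper end of that span. What to allow for on a next step of this class computed alike: 0.8 kcal/mol around the barrier at M06-2X/def2-TZVP with the class's median added, as in eight of ten or more of these steps. For this step too the sum came within the allowance: 8.2 kcal/mol, 0.5 kcal/mol from its barrier at ωB97M-V/def2-TZVP; that allowance is the span's longer side: a step can lie beyond the nearer end of the span and within the allowance; without the median added the miss is 1.1 kcal/mol; this step is itself among the 93 steps counted.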